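`C[C:7]1=[CH:2]CC[CH:1]=[CH:3]1.CC(=O)[C:6]#[C:4]C(F)(F)F`

What barrier and what reaction energy does the step below have at each level of theory, and how far apart do those numbers lie from level to level?

At the saddle point the bonds change in a ring of six reacting atoms, C2, C7, C3, C1, C6 and C4, and the step is drawn as `C[C:7]1=[CH:2]CC[CH:1]=[CH:3]1.CC(=O)[C:6]#[C:4]C(F)(F)F>>CC(=O)[C:6]1=[C:4](C(F)(F)F)[C@H:2]2CC[C@@H:1]1[CH:3]=[C:7]2C`. The diene on the left is a ring of six carbons in which C7 carries the methyl group and has a double bond to C2, C1 has a double bond to C3, and a single bond joins C3 to C7. Two methylene carbons complete that ring between C1 and C2. In the alkyne, C6 bears the acetyl group and C4 the trifluoromethyl group. Two bonds must form, C2-C4 and C1-C6. C7-C3 rises to a double bond, while C2-C7 and C3-C1 each drop to a single bond. C4-C6 is a triple bond on the left and a double bond on the right. On the right, C1 and C2 are joined by three bridges of two atoms each: the two methylene carbons, C3 and C7, and C6 and C4.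

As drawn, from left to right, this step is a Diels-Alder reaction with an alkyne as the dienophile. Turning an acyl group about its bond to the alkyne carbon can give more than one saddle point, and only one of them is given here, so its barrier is not shown to be the lowest; in a check of twelve reactions of ester and ketone alkynes (b3lyp-d3bj with def2-svp, three starts each, one group turned) two or three were found, the next about as high as the lowest on ten.

The saddle point and the minima on both sides were optimised at B3LYP-D3(BJ)/def2-SVP, and each other level below is a single point on those structures. Two questions are open. How high does the saddle point stand above the separated molecules at each level? How far apart do the reaction energies lie?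

For all that comes next, unless the sentence names something else, read every energy as electronic energy at B3LYP-D3(BJ)/def2-SVP in the gas phase and every barrier as measured from the separated molecules. The geometry's own level gives the step a barrier that comes to 1.2 kcal/mol above the separated molecules, in electronic energy at B3LYP-D3(BJ)/def2-SVP in the gas phase. What does the step look like from the complex of the two partners? It has a barrier that comes to 11.3 kcal/mol above the complex of the two partners, in electronic energy at B3LYP-D3(BJ)/def2-SVP in the gas phase. Counted from the complex of the two partners the barrier in electronic energy at B3LYP-D3(BJ)/def2-SVP in the gas phase is 10.1 kcal/mol higher than counted from the separated molecules. The depth of the complex is no sharp number here: in a double-zeta basis close partners borrow each other's basis functions, and that lowers both the complex and the transition state by a few kcal/mol against the separated molecules. On the product side, the geometry's own level gives a reaction energy that comes to -62.8 kcal/mol between the separate, relaxed molecules of the two sides, in electronic energy at B3LYP-D3(BJ)/def2-SVP in the gas phase.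

Now the single points on the same structures. The next level leaves the dispersion term out. It gives the step a barrier that comes to 13.0 kcal/mol above the separated molecules, in electronic energy at B3LYP/def2-SVP//B3LYP-D3(BJ)/def2-SVP in the gas phase. At B3LYP-D3(BJ)/def2-SVP, in electronic energy, the D3(BJ) dispersion term lowers the barrier, counted from the separated molecules, by 11.8 kcal/mol. On the product side it gives a reaction energy that comes to -51.2 kcal/mol between the separate, relaxed molecules of the two sides, in electronic energy at B3LYP/def2-SVP//B3LYP-D3(BJ)/def2-SVP in the gas phase.

The remaining level carries another name and another basis set. It gives the step a barrier that comes to 11.1 kcal/mol above the separated molecules, in electronic energy at ωB97X-D/def2-TZVP//B3LYP-D3(BJ)/def2-SVP in the gas phase. With B3LYP-D3(BJ)/def2-SVP as the reference, ωB97X-D/def2-TZVP//B3LYP-D3(BJ)/def2-SVP gives a barrier, counted from the separated molecules, that is 9.9 kcal/mol higher, in electronic energy in the gas phase. On the product side it gives a reaction energy that comes to -58.8 kcal/mol between the separate, relaxed molecules of the two sides, in electronic energy at ωB97X-D/def2-TZVP//B3LYP-D3(BJ)/def2-SVP in the gas phase.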